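What could the forecaster see, and what not? It could see the structures, the bonds that change and what was asked, and it could see no number of the calculation. The structures are these: `c1c(cccc1)[C@H]([N:8]([C@@H](C)c1cc(c(cc1)OC)-c1ccc(C(F)(F)F)cc1)CCC[CH2:5][Br:2])C>>c1cc([C@@H]([N+:8]2(CCC[CH2:5]2)[C@H](C)c2ccccc2)C)cc(-c2ccc(C(F)(F)F)cc2)c1OC.[Br-:2]`. The drawing shows a cyclisation in which an amine displaces bromide from its own chain. The nitrogen carries a chain of four carbons that ends in the bromine. The main product has a five-membered ring around a positively charged nitrogen, and bromide is the second product.

What has to be known is how high the barrier is and how the two bonds look at the saddle point. The forecaster reasoned that a neutral molecule gives a separated cation and anion here, and that nothing in the gas phase would shelter the developing charge. It reasoned that the ring closure would avoid the cost of bringing two molecules together, and that freezing the chain rotors would add some free energy. The forecaster expected the two branched groups on N8 to raise the barrier at a four-coordinate nitrogen. Their polarizable alkyl and aryl parts should offset part of that penalty. An unhindered primary carbon and a good leaving group should help as well. For the geometry, the forecaster reasoned that bromide would have to leave while held only by attraction to the growing ammonium centre, so C5-Br2 should be well stretched. It expected N8-C5 to be largely formed at the saddle point.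

How high, then? The origin of energies and geometries is a neural network potential named OrbMol v2. Barriers count from the reactant-side minimum, in gas-phase free energy (low modes treated after Grimme, 1 atm and 298 K). This step has a barrier that comes to 26.4 kcal/mol. The blind forecast of 23.0 kcal/mol for the barrier proved 3.4 kcal/mol too low. And how do the two sides compare? The calculation sets a reaction energy of 7.6 kcal/mol from one end of the path to the other, the products staying together as an ion pair. The path started from a single initial conformer.

Next the geometry, one bond at a time. The optimised structures give an N8-C5 length of 1.53 Å at the product end and N8-C5 at 2.06 Å at the transition state. The guess of 2.05 Å for N8-C5 ended up 0.01 Å too short. How much bonding goes with such lengths? The bond orders are Wiberg values, by GFN2-xTB. The saddle point carries N8-C5 with a bond order of 0.33 in the transition state and C5-Br2 with a bond order of 0.55. By bond order, N8-C5 falls short of the largely formed bond that the forecaster expected. The other bond appears in the calculation with C5-Br2 of length 1.95 Å in the path's first minimum and C5-Br2 at 2.50 Å in the transition structure. The forecast of 2.58 Å for C5-Br2 lay 0.08 Å too long. The potential aims to copy ωB97M-V with def2-TZVPD. The uphill reaction energy belongs to the gas phase. A polar solvent stabilises the ammonium and bromide ions, and there such a ring closure runs downhill.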